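Put yourself in the forecaster's chair. What could it see? It had the reaction as drawn, `C[C:1]1(C)[C:7](=O)[CH:3]=[C:4]1c1ccccc1F>>C[C:1](C)=[C:4](c1ccccc1F)[CH:3]=[C:7]=O`, together with the list of bonds that change, the level and the medium. What could it not see? Any number from the calculation.

As drawn, from left to right, this step is an electrocyclic ring opening of a cyclobutenone to a vinylketene.

Read the drawing with me. The reactant is a four-membered ring that holds a carbonyl group, a carbon with two methyl groups and a carbon with a fluorophenyl group. Now add the labels. C7 is the carbonyl carbon, C1 carries the two methyl groups, C3 bears the one ring hydrogen, and C4 carries the aryl ring with its ortho fluorine. C7-C1 breaks. C7-C3 rises to a double bond, C4-C1 rises to a double bond, and C3-C4 drops to a single bond. So the ring is gone in the product, and C7 ends up as the ketene carbon.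

What would you make of that with no computer at hand? Take the barrier. The forecaster reasoned that the two methyl groups would stabilize the alkene character developing at C1. It thought the aryl ring on C4 could begin to conjugate with the moving electrons as the carbon framework flattened. That conjugation should lower the barrier somewhat. The forecaster judged the ortho fluorine too remote from the breaking bond to matter beyond a mild inductive pull. With these two helps, the barrier was expected to lie slightly below the value the forecaster counted as normal for this ring.

And the breaking bond? The forecaster inferred its stretch at the saddle point from concerted ring openings of this type. What about the look of the transition state? The forecaster assumed a step close to thermoneutral, and it concluded that the transition state should be central.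

Now turn to the calculation, and begin with the saddle point itself. The optimised structure has a single imaginary frequency of 489i cm-1, and the path has a single stage.

Follow the breaking bond along that path. You start from a C7-C1 distance of 1.57 Å at the reactant end of the path and arrive at a C7-C1 distance of 2.12 Å at the transition state. The forecast of 2.10 Å for C7-C1 came out 0.02 Å too short, which counts as a hit.

What about charges and bond orders? The charges are IAO charges and the bond orders are of Wiberg's kind, in the IAO basis, at B3LYP-D3(BJ)/def2-SVP. For the charges, compare a charge of 0.37 e on C7 at the reactant end of the path with a charge of 0.38 e on C7 at the transition state. Then compare a charge of 0.00 e on C1 at the reactant end of the path with a charge of -0.02 e on C1 at the transition state.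

How far have the bonds come? The bond that breaks shows a bond order of 0.39 for C7-C1, and C7-C1 has covered 60% of the way to its product bond order. The remaining changing bonds carry a bond order of 1.37 for C7-C3, a bond order of 1.28 for C4-C1 and a bond order of 1.32 for C3-C4. On the look of the saddle point, the blind forecast that the transition state would be central holds: this is a central transition state.

That leaves the energies. How high is the climb? Energies are given in free energy (harmonic, 1 M) at ωB97M-V/def2-TZVP//B3LYP-D3(BJ)/def2-SVP in the gas phase, unless something else is named, and a barrier is counted from the reactant at its lowest located minimum. Between the two ends of the step, the calculation places a reaction energy in free energy (harmonic, 1 M) between the separate, relaxed molecules of the two sides at ωB97M-V/def2-TZVP//B3LYP-D3(BJ)/def2-SVP in the gas phase that comes to 0.4 kcal/mol. For the climb itself you get a barrier in free energy (harmonic, 1 M) above the reactant at its lowest located minimum at ωB97M-V/def2-TZVP//B3LYP-D3(BJ)/def2-SVP in the gas phase that comes to 30.1 kcal/mol. The blind forecast of 27.0 kcal/mol for the barrier in free energy (harmonic, 1 M) above the reactant at its lowest located minimum at ωB97M-V/def2-TZVP//B3LYP-D3(BJ)/def2-SVP in the gas phase came out 3.1 kcal/mol too low.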